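`c1ccc(/[CH:7]=[CH:2]\[CH2:6][N:8]=[N+:4]=[N-:9])cc1`

A phenyl group sits on C7 and an azide group on C6 in the step drawn as `c1ccc(/[CH:7]=[CH:2]\[CH2:6][N:8]=[N+:4]=[N-:9])cc1>>c1ccc([C@H:7]([N:9]=[N+:4]=[N-:8])[CH:2]=[CH2:6])cc1`. As drawn, from left to right, this step is a [3,3]-sigmatropic shift of an allylic azide (Winstein rearrangement). The molecule on the left is a three-carbon chain with the phenyl group at one end and the azide group at the other: C7 and C2 share a double bond, drawn with the Z configuration, and C6 is a methylene carbon joined to N8. Its azide group is a chain of three nitrogen atoms, with N8 attached to carbon, N4 in the middle with a formal positive charge, and N9 at the free end with a formal negative charge. The molecule on the right is an isomer of it, a terminal alkene with the azide group on the carbon that bears the phenyl group. The new bond on the product side is N9-C7, which joins the former free end of the azide group to that carbon. N8-C6 is gone: C6 is a terminal methylene carbon on the right, and N8 is the free end of the azide group, with the formal negative charge. C2-C7 drops to a single bond, and C6-C2 rises to a double bond. C7 is a stereocentre on the right, drawn with one configuration. In this class one molecule becomes another; each reaction energy is the difference between the reactant and the product, each at its lowest located minimum: what the product side has, less what the reactant side has; the geometries, the harmonic frequencies and the energies all come from one level, B3LYP-D3(BJ)/def2-SVP in the gas phase. This step has an electronic reaction energy of 1.9 kcal/mol; with zero-point energy it stands at 1.2 kcal/mol: a correction of -0.7 kcal/mol. Zero-point energy is what vibrations hold even at absolute zero; the number of molecules stays the same, so no free motion is traded for vibration: the correction comes from vibrations that have grown stiffer or softer. Leaving the class aside and counting all 14,077 computed steps in which one molecule becomes another, none larger than 26 non-hydrogen atoms, around a median of 0.0 kcal/mol, four in five of the corrections lie from -0.9 kcal/mol to +1.8 kcal/mol; for any such step of a class not counted here the electronic reaction energy stands as the estimate; margin 1.8 kcal/mol. The 108 steps counted for this class have their median correction at -0.5 kcal/mol, and four in five of the corrections lie between -0.9 kcal/mol and -0.3 kcal/mol; this step's own correction lies inside that range. On a further step of the class the estimate of the reaction energy with zero-point energy is its electronic reaction energy less 0.5 kcal/mol, give or take 0.4 kcal/mol, as far as that range reaches from the median; it is the correction's spread that the margin measures: how accurate the reaction energy is at this level is another matter. This step by the coarser rule: 1.9 kcal/mol unchanged, against 1.2 kcal/mol from the calculation, a gap of 0.7 kcal/mol, inside that rule's margin of 1.8 kcal/mol. With the class known, 1.9 kcal/mol less 0.5 kcal/mol comes to 1.4 kcal/mol, which leaves 0.2 kcal/mol to the computed 1.2 kcal/mol, inside the class's margin of 0.4 kcal/mol; of the two the class's rule lands nearer.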